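Which bonds change, in which sequence, and how high is the barrier in the reaction `NO/[C:5](=[CH:1]/N)[CH3:7].C[CH:6]=[CH2:4]>>C[CH:6]([CH3:4])[CH:1](N)[C:5](ON)=[CH2:7]`?

The first reactant is an alkene with a double bond between C1 and C5. C1 carries an amino group and one hydrogen. C5 carries an aminooxy group and the methyl carbon C7, and H7 is one of the three hydrogens on C7. The second reactant is propene: C6 carries a methyl group and one hydrogen, and it is doubly bonded to the terminal carbon C4. In the product, C1 still carries the amino group and is joined to both C5 and C6. C5 still carries the aminooxy group and is doubly bonded to C7. C6 now carries two methyl groups, the original one and C4, and the former H7 stands on C4.

Read from these two drawings, two bonds form, C1-C6 and C4-H7, and one breaks, C7-H7. C5-C7 rises to a double bond, while C1-C5 and C6-C4 each drop to a single bond. The atoms C1, C5, C7, H7, C4 and C6 form a ring of six atoms at the transition state.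

From the structures one would expect a thermal ene reaction. The forecaster reasoned that no intermediate would appear on the path, and it expected a single transition state in one stage. The forecaster judged the ene to be strongly electron rich, with C1 as its nucleophilic terminus. The forecaster argued that a plain alkene with no acceptor group would offer no polar pull to lower the barrier. The forecaster thought that a strong carbon-hydrogen bond would have to be broken at real cost. The donor groups should help only slightly because the enophile could not accept the charge. The forecaster thought the reach of C1 for C6 would be the most favorable interaction, so C1-C6 should change before C7-H7. The forecaster expected bonds to be partly made and partly broken throughout, so the transition state should sit near the middle of the path.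

Now to the calculation. The level is B3LYP-D3(BJ)/def2-SVP in the gas phase and the energies are given in electronic energy, unless something else is named; a barrier is counted from the complex of the two partners. Charges are IAO charges and bond orders are Wiberg bond orders in the IAO basis.

The three lengths to watch along the path are those of C4-H7, C1-C6 and C7-H7, each with its bond order. In the calculation, at 1% of the stretch of the path in which the bonds change the electronic energy at B3LYP-D3(BJ)/def2-SVP in the gas phase is 14.6 kcal/mol above the complex of the two partners, with C4-H7 at 2.00 Å (bond order 0.05), C1-C6 at 2.51 Å (0.05), C7-H7 at 1.11 Å (0.89).

The next place to look at is the top of the path. Where does the transition state lie? The transition state lies at 42% of the stretch of the path in which the bonds change. At 42% of the stretch of the path in which the bonds change the electronic energy at B3LYP-D3(BJ)/def2-SVP in the gas phase is 35.4 kcal/mol above the complex of the two partners, with C4-H7 at 1.40 Å (bond order 0.47), C1-C6 at 2.20 Å (0.39), C7-H7 at 1.41 Å (0.45). The point at 42% of that stretch is not the path's end: its energy stands 52.7 kcal/mol above the minimum at the product end of the path. Then comes a reaction energy in electronic energy between the minima at the two ends of the path at B3LYP-D3(BJ)/def2-SVP in the gas phase that comes to -17.3 kcal/mol.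

How high is the climb to the transition state? The calculation arrives at a barrier of 35.4 kcal/mol in electronic energy above the complex of the two partners at B3LYP-D3(BJ)/def2-SVP in the gas phase. Beside it stands a barrier of 41.1 kcal/mol in electronic energy above the complex of the two partners at ωB97M-V/def2-TZVP//B3LYP-D3(BJ)/def2-SVP in the gas phase. For the height of the climb, the blind forecast of 31.0 kcal/mol for the barrier in electronic energy above the complex of the two partners at B3LYP-D3(BJ)/def2-SVP in the gas phase lies 4.4 kcal/mol under the calculated value. As to where the saddle point stands, the blind forecast that the transition state would be central holds: judged by how far the bond changes have come, the transition state is central.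

Do the bonds change together or one after the other? Each of the three bonds can be placed on the path by the point at which its change is at the midway mark. C7-H7 is half changed at 42% of the stretch of the path in which the bonds change, C4-H7 is half changed at 43% of that stretch, and C1-C6 is half changed at 48% of that stretch. At the transition state, C7-H7 and C4-H7 are about equally far along. The blind forecast that C1-C6 would change before C7-H7 along the path has the numbers leaning against it: they put C7-H7 ahead, though not by enough on every measure for a firm call.

Now the number of stages. The forecast that the path would run in one stage holds: the path has a single stage.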